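`C#C[CH2:7][NH:9][CH:4]=O`

The nitrogen N9 of this secondary amide carries a formyl group, a propargyl group and one hydrogen of its own. The step as drawn is `C#C[CH2:7][NH:9][CH:4]=O>>[H]/[N:9]=[CH:7]/C#C.O=[CH2:4]`. Steps of two public data sets, computed anew, with the same pattern of forming, breaking and order-changing bonds between the same elements make up its class. The reactant is the formamide of propargylamine. Its carbonyl carbon C4 bears a double-bonded oxygen and one hydrogen, and its third bond goes to N9. N9 is also joined to the methylene carbon C7, which bears H7, a second hydrogen and an ethynyl group. That ethynyl group ends in a terminal alkyne hydrogen, and its triple bond appears unchanged on the product side. The carbonyl oxygen likewise stays on C4 with its double bond, and the hydrogen on N9 stays on N9. The changes are confined to the atoms C4, H7, C7 and N9. C7-H7 breaks and C4-H7 forms, which carries H7 from the methylene carbon to the carbonyl carbon. C4-N9 breaks, and this cleavage of the amide bond divides the one reactant molecule into two product molecules. N9-C7 rises to a double bond. At the saddle point the reacting atoms form a ring of four atoms, made up of C4, H7, C7 and N9. The products are formaldehyde, `[CH2:4]=O`, in which C4 now bears two hydrogens, and the imine `[H]/[N:9]=[CH:7]/C#C`, in which C7 now bears one hydrogen and the ethynyl group and is double-bonded to N9. Gas phase, electronic energies, barriers from the minimum at the reactant end of the path; the geometries come from B3LYP-D3(BJ)/def2-SVP. At B3LYP/def2-SVP this step's barrier is 89.8 kcal/mol, at B3LYP-D3(BJ)/def2-SVP 89.2 kcal/mol: a move by -0.6 kcal/mol. The 86 steps of its class computed alike show -0.3 kcal/mol in the median for that change, eight of ten between -0.7 kcal/mol and +0.2 kcal/mol: this step lies inside that span. The class's median move, -0.3 kcal/mol, is small: what counts on a next step of this class computed alike is the allowance: the barrier at B3LYP/def2-SVP with the median added came within 0.5 kcal/mol of the barrier at B3LYP-D3(BJ)/def2-SVP in eight of ten or more of these steps. On this step itself 89.8 kcal/mol with the median added gives 89.5 kcal/mol, 0.3 kcal/mol from the 89.2 kcal/mol at B3LYP-D3(BJ)/def2-SVP: within that allowance; without the median added the miss is 0.6 kcal/mol; this step is itself among the 86 steps counted.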